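`O=[C:3]1[O:7][C@H:4]2[CH:2]=[CH:6][C@:8]1(F)[C:11](c1ccccn1)=[CH:1]2>>O=[C:3]=[O:7].F[c:8]1[cH:6][cH:2][cH:4][cH:1][c:11]1-c1ccccn1`

`O=[C:3]1[O:7][C@@H:4]2[CH:2]=[CH:6][C@@:8]1(F)[CH:11]=[CH:1]2>>O=[C:3]=[O:7].F[c:8]1[cH:6][cH:2][cH:4][cH:1][cH:11]1`

The pair shown is made of two reactions of a single class: from left to right as drawn, a retro-Diels-Alder loss of carbon dioxide from the bicyclic adduct of a 2-pyrone and an alkyne each time.

One group separates the two structures: C11 carries a 2-pyridyl group in the 2-pyridyl member and a hydrogen atom in the hydrogen member. The left-hand side of each reaction is one bicyclic molecule with C4 and C8 as its bridgehead carbons. Three bridges link these two atoms: the ester bridge of O7 and C3, with a carbonyl oxygen on C3; the bridge of C2 and C6, drawn with a double bond; and the bridge of C1 and C11, also drawn with a double bond. C8 bears fluorine. The right-hand side is two molecules: carbon dioxide, which holds C3 and O7, and a benzene ring of the six carbons C8, C6, C2, C4, C1 and C11.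

In both members, C8-C3 and C4-O7 break, and no two atoms are bonded on the right that were unbonded on the left. O7-C3 rises to a double bond. C8-C6, C8-C11, C2-C4 and C4-C1, drawn single on the left, gain double-bond character in the ring on the right. C6-C2 and C11-C1, drawn double on the left, are bonds of that benzene ring on the right.

The changed group stands on C11 on both sides. C11 is directly bonded to C8, an end of C8-C3, and lies two bonds from C4 through C1. In the product ring, the group stands next to the fluorine-bearing C8.

Neither the level nor the medium changes: each number is a reaction energy at B3LYP-D3(BJ)/def2-SVP in the gas phase; the structures of reactants and products were optimised once, at B3LYP-D3(BJ)/def2-SVP, and their harmonic frequencies come from that level too; lower means more negative or less positive, and a lower member is named only where the two differ by more than 1.0 kcal/mol; both reaction energies are defined alike: the difference between the separate, relaxed molecules of the two sides, with the left-hand side subtracted; each free energy is that of ideal gases at 1 atm and 298.15 K; two product molecules have more free motion than the one reactant had, and only the free energy counts that gain of entropy.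

The 2-pyridyl member has a reaction energy of -51.3 kcal/mol in electronic energy, the hydrogen member one of -53.5 kcal/mol; the hydrogen member's reaction energy is the lower of the two, by 2.2 kcal/mol.

Taken in free energy, the reaction energy is -64.5 kcal/mol in the 2-pyridyl member's case and -66.2 kcal/mol in the hydrogen member's: the hydrogen member is lower in reaction energy by 1.7 kcal/mol.

Subtracting the 2-pyridyl member's reaction energy from the hydrogen member's gives the energy of a formal exchange: the hydrogen member's reaction forwards, the 2-pyridyl member's backwards.

The shifts from electronic energy to free energy are -13.2 kcal/mol (the 2-pyridyl member) and -12.7 kcal/mol (the hydrogen member); that takes the difference from -2.2 kcal/mol to -1.7 kcal/mol: a change of 0.5 kcal/mol.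

Within the class (326 counted pairs from 245 reactions), the median shift of a reaction energy is 13.4 kcal/mol in size, the median change of a difference 0.4 kcal/mol; eight in ten differences change by 0.8 kcal/mol or less; for the 247 pairs that can be ranked in electronic energy, the ranking in free energy is the same in 213, reversed in none and too close to call in 34; this pair was itself counted.

Looking ahead to the next pair of this class, no correction is applied: the difference in electronic energy is taken over in free energy, and eight times out of ten that misses by 0.8 kcal/mol or less; in 213 of the 247 ranked pairs the lower member stays the same; for a single reaction energy the median shift is 13.4 kcal/mol, two times the difference's 0.4 kcal/mol or more; agreement between the two settings is counted; the accuracy of the harmonic treatment is a separate matter.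

This pair: a change of 0.5 kcal/mol in the difference, within the 0.8 kcal/mol that covers eight pairs in ten; in electronic energy as in free energy, the lower reaction energy belongs to the hydrogen member.

How often such an estimate holds was counted on some computed cases of the class; for further cases it may hold less often.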